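Which bonds are made and broken in `COC[C@:6]1([Cl:8])[N:7]=[N:9]1>>COC[C:6][Cl:8].[N:7]#[N:9]`, and what stands on each side of the step? The step drawn here, read from left to right, is a loss of dinitrogen from a diazirine to a carbene. C6-N7 and C6-N9 break, and no bond forms between atoms that are apart in the reactant. The reactant, `COC[C@:6]1([Cl:8])[N:7]=[N:9]1`, is a three-membered ring of C6, N7 and N9, with a double bond between the two nitrogens. Outside the ring, C6 carries the chlorine Cl8 and a methoxymethyl chain, whose methylene carbon is the atom bonded to C6. The product side holds two separate molecules. One is dinitrogen, `[N:7]#[N:9]`, made of N7 and N9, in which N7-N9 rises to a triple bond. The other is the carbene `COC[C:6][Cl:8]`, in which C6 has two neighbours: Cl8 and the methylene carbon of the chain. Only the level of the energy changes: the geometries are those of B3LYP-D3(BJ)/def2-SVP; the energies are electronic, in the gas phase; each reaction energy is taken between the separate, relaxed molecules of the two sides. At B3LYP/def2-SVP this step's reaction energy is 10.4 kcal/mol; at B3LYP-D3(BJ)/def2-SVP it is 13.4 kcal/mol: the reaction energy shifts by +3.0 kcal/mol. Among the 107 steps counted for this class, the same change of level shifts the reaction energy by +3.3 kcal/mol in the median, by +2.5 kcal/mol to +4.5 kcal/mol in eight of ten; among those counted, this step lies inside that span. With a further step of this class in hand, add 3.3 kcal/mol to its reaction energy at B3LYP/def2-SVP to estimate the one at B3LYP-D3(BJ)/def2-SVP, give or take 1.2 kcal/mol, as far as that span reaches from the median; the margin is on the shift between the two levels alone, not on how accurate either level is. Worked on this step, 10.4 kcal/mol plus 3.3 kcal/mol makes 13.7 kcal/mol; the calculation at B3LYP-D3(BJ)/def2-SVP has 13.4 kcal/mol; 0.3 kcal/mol apart, inside the margin. On the same geometries the more reliable ωB97M-V/def2-TZVP gives this step a reaction energy of +7.2 kcal/mol.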